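What barrier and reaction energy does the step `[N-:9]=[N+:5]=[O:6].CCC[C:7]#[C:4]C>>CCC[c:7]1[o:6][n:5][n:9][c:4]1C` have at each of several levels of theory, all on one set of structures?

Two bonds have to be made, O6-C7 and N9-C4, and the drawn structures show no bond that has to break outright. The oxygen end of the three-atom chain, O6, goes to C7, which carries the propyl chain. The nitrogen end, N9, goes to C4, which carries the methyl group. O6, N5 and N9 stay linked in a row and C7 stays bonded to C4, so a ring of five atoms closes in the product. As drawn, from left to right, this step is a 1,3-dipolar cycloaddition of nitrous oxide to an alkyne.

At the saddle point, the reacting atoms O6, N5, N9, C4 and C7 form a ring of five atoms. The saddle point and the minima on both sides were optimised at B3LYP-D3(BJ)/def2-SVP, and every other level named below is a single point on those geometries. How high is the barrier at the level of the optimisation? What reaction energy goes with it? How far from that barrier does each single point lie?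

Energies are given in electronic energy at B3LYP-D3(BJ)/def2-SVP in the gas phase and a barrier is counted from the separated molecules, unless something else is named. The calculation gives a barrier of 23.6 kcal/mol in electronic energy above the separated molecules at B3LYP-D3(BJ)/def2-SVP in the gas phase. The step as a whole comes with a reaction energy of -45.1 kcal/mol in electronic energy between the separate, relaxed molecules of the two sides at B3LYP-D3(BJ)/def2-SVP in the gas phase. What does the dispersion term contribute to that barrier? At B3LYP-D3(BJ)/def2-SVP, in electronic energy, the D3(BJ) dispersion term lowers the barrier, counted from the separated molecules, by 4.9 kcal/mol.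

The first single point takes that term away, which leaves B3LYP/def2-SVP. On the same structures this single point yields a barrier of 28.5 kcal/mol in electronic energy above the separated molecules at B3LYP/def2-SVP//B3LYP-D3(BJ)/def2-SVP in the gas phase. The two sides of the step stand at a reaction energy of -40.0 kcal/mol in electronic energy between the separate, relaxed molecules of the two sides at B3LYP/def2-SVP//B3LYP-D3(BJ)/def2-SVP in the gas phase.

Next comes B3LYP/6-31G(d), with another basis set. The saddle point here has a barrier of 26.5 kcal/mol in electronic energy above the separated molecules at B3LYP/6-31G(d)//B3LYP-D3(BJ)/def2-SVP in the gas phase. For the two sides, the computed value is a reaction energy of -44.3 kcal/mol in electronic energy between the separate, relaxed molecules of the two sides at B3LYP/6-31G(d)//B3LYP-D3(BJ)/def2-SVP in the gas phase. With B3LYP-D3(BJ)/def2-SVP as the reference, B3LYP/6-31G(d)//B3LYP-D3(BJ)/def2-SVP gives a barrier, counted from the separated molecules, that is 2.9 kcal/mol higher, in electronic energy in the gas phase.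

A second functional enters with M06-2X/6-311+G(d,p). On those geometries the calculation arrives at a barrier of 28.9 kcal/mol in electronic energy above the separated molecules at M06-2X/6-311+G(d,p)//B3LYP-D3(BJ)/def2-SVP in the gas phase. Its value for the whole step is a reaction energy of -45.6 kcal/mol in electronic energy between the separate, relaxed molecules of the two sides at M06-2X/6-311+G(d,p)//B3LYP-D3(BJ)/def2-SVP in the gas phase. With B3LYP-D3(BJ)/def2-SVP as the reference, M06-2X/6-311+G(d,p)//B3LYP-D3(BJ)/def2-SVP gives a barrier, counted from the separated molecules, that is 5.3 kcal/mol higher, in electronic energy in the gas phase.

The same functional with another basis set is M06-2X/def2-TZVP. Here the saddle point stands at a barrier of 32.2 kcal/mol in electronic energy above the separated molecules at M06-2X/def2-TZVP//B3LYP-D3(BJ)/def2-SVP in the gas phase. The two sides are separated by a reaction energy of -42.5 kcal/mol in electronic energy between the separate, relaxed molecules of the two sides at M06-2X/def2-TZVP//B3LYP-D3(BJ)/def2-SVP in the gas phase. With B3LYP-D3(BJ)/def2-SVP as the reference, M06-2X/def2-TZVP//B3LYP-D3(BJ)/def2-SVP gives a barrier, counted from the separated molecules, that is 8.6 kcal/mol higher, in electronic energy in the gas phase.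

A third functional remains, in ωB97X-D/def2-TZVP. The computed saddle point has a barrier of 31.7 kcal/mol in electronic energy above the separated molecules at ωB97X-D/def2-TZVP//B3LYP-D3(BJ)/def2-SVP in the gas phase. The whole step carries a reaction energy of -43.5 kcal/mol in electronic energy between the separate, relaxed molecules of the two sides at ωB97X-D/def2-TZVP//B3LYP-D3(BJ)/def2-SVP in the gas phase. With B3LYP-D3(BJ)/def2-SVP as the reference, ωB97X-D/def2-TZVP//B3LYP-D3(BJ)/def2-SVP gives a barrier, counted from the separated molecules, that is 8.1 kcal/mol higher, in electronic energy in the gas phase.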